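The groups on the reacting atoms can be read straight off the drawing: `[NH:5]=[CH2:9].CC(C)[CH:7]([OH:3])[CH2:1]C>>C[CH2:1][CH2:9][NH2:5].CC(C)[CH:7]=[O:3]`. The steps of its class are taken from two public data sets and computed anew: those in which the same pattern of bonds between the same elements forms, breaks and changes in order. The imine `[CH2:9]=[NH:5]` has nothing on it but hydrogens: C9 carries two of them, N5 carries one, and C9 and N5 share the double bond. The secondary alcohol `C[CH2:1][CH:7]([OH:3])C(C)C` has its carbinol carbon at C7, which carries one hydrogen, the hydroxyl oxygen O3, an isopropyl group and an ethyl group. That ethyl group is attached through its methylene carbon C1, which also carries two hydrogens and a methyl group. O3 carries H3, the hydroxyl hydrogen. No third molecule appears in the drawing. Two bonds break in this step: C7-C1 breaks, which takes the ethyl group off the alcohol carbon, and O3-H3 breaks, which takes the hydrogen off the oxygen. Two bonds form: C9-C1 forms at the imine carbon, and N5-H3 forms at the imine nitrogen. C7-O3 rises to a double bond and C9-N5 drops to a single bond. At the saddle point the reacting atoms C1, C7, O3, H3, N5 and C9 form a ring of six atoms. The new molecules are propylamine `C[CH2:1][CH2:9][NH2:5]`, in which C9 is a methylene carbon bearing the ethyl group and the nitrogen N5 bears two hydrogens, and isobutyraldehyde `CC(C)[CH:7]=[O:3]`, in which C7 bears the isopropyl group, one hydrogen and the carbonyl oxygen O3. On geometries from B3LYP-D3(BJ)/def2-SVP throughout: electronic energies in the gas phase, with barriers from the separated molecules. Between M06-2X/def2-TZVP and ωB97M-V/def2-TZVP this step's barrier moves by +0.9 kcal/mol: from 62.9 kcal/mol to 63.8 kcal/mol. That move has a median of +0.6 kcal/mol in its class (130 steps computed alike) and runs from -0.6 kcal/mol to +1.4 kcal/mol in eight of ten: this step lies inside that span. In eight of ten or more of these steps the class's median, added to the barrier at M06-2X/def2-TZVP, gave the barrier at ωB97M-V/def2-TZVP to within 1.2 kcal/mol: on a next step of the class computed alike allow for that much. For this step the sum is 63.5 kcal/mol and the barrier at ωB97M-V/def2-TZVP 63.8 kcal/mol: 0.3 kcal/mol apart, within the allowance; without the median added the miss is 0.9 kcal/mol; this step is itself among the 130 steps counted.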